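`C/[N:6]=[C:8](\c1cccnc1)[N:2]=[N+:3]=[N-:7]>>C[n:6]1[c:8](-c2cccnc2)[n:2][n:3][n:7]1`

`CC(C)(C)/[C:8](=[N:6]\C)[N:2]=[N+:3]=[N-:7]>>CC(C)(C)[c:8]1[n:6](C)[n:7][n:3][n:2]1`

The pair shown is made of two reactions of a single class: from left to right as drawn, an azide-tetrazole ring closure each time.

The 3-pyridyl member and the tert-butyl member share one reacting framework: on the left-hand side of each, an open chain has a methyl group on N6, a double bond from N6 to C8, and an azide unit on C8, attached through N2, with N3 in the middle and N7 at its end. That unit carries a formal positive charge on N3 and a formal negative charge on N7. The right-hand side of each reaction is a five-membered ring of four nitrogen atoms and one carbon atom, with no formal charges. N6-N7 is the new bond, and it closes this ring. No pair of bonded atoms loses its connection. N6-C8 and N2-N3 each drop to a single bond, and C8-N2 rises to a double bond. The one group that is changed stands on C8: a pyridine ring joined through a ring carbon in the 3-pyridyl member, and a carbon bearing three methyl groups in the tert-butyl member. On the left-hand side, this group sits on an atom whose bonds change, between N6 and N2. On the right-hand side, it is a substituent on the ring atom C8, next to N6, one end of the new bond.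

Which member has the lower, that is the more negative, reaction energy is said only for differences above 1.0 kcal/mol; for both members the reaction energy is taken between the reactant and the product, each at its lowest located minimum, right-hand side less left-hand side; in the solvent model no structure is relaxed again: reactants and products stand as optimised in the gas phase; what is compared throughout is the electronic reaction energy at B3LYP-D3(BJ)/def2-SVP.

Taken in the gas phase, the reaction energy is -18.0 kcal/mol in the 3-pyridyl member's case and -20.2 kcal/mol in the tert-butyl member's: the tert-butyl member is lower in reaction energy by 2.2 kcal/mol.

The reaction energies in a conductor-like polarizable continuum model of acetonitrile are -23.8 kcal/mol (the 3-pyridyl member) and -27.0 kcal/mol (the tert-butyl member), so that the tert-butyl member lies 3.2 kcal/mol lower.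

The tert-butyl member's reaction energy less the 3-pyridyl member's equals the energy of an exchange on paper, in which the tert-butyl member's reaction runs forwards and the 3-pyridyl member's backwards.

The step from the gas phase to the conductor-like model of acetonitrile changes the reaction energy of the 3-pyridyl member by -5.8 kcal/mol and that of the tert-butyl member by -6.8 kcal/mol; the difference reads -2.2 kcal/mol in the gas phase and -3.2 kcal/mol in the conductor-like model of acetonitrile and so changes by 1.0 kcal/mol.

The count for this class covers 217 pairs built from 176 reactions: the median shift of a reaction energy is 5.8 kcal/mol in size, the median change of a difference 0.4 kcal/mol; eight in ten differences change by 0.7 kcal/mol or less; a lower member can be named in the gas phase in 57 pairs: in the conductor-like model of acetonitrile the same member is lower in 43, the other in none, and the call is too close in 14; this pair was itself counted.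

On a further pair from this class, carry the difference in the gas phase over unchanged; eight times out of ten the difference in the conductor-like model of acetonitrile lies within 0.7 kcal/mol of that; of the 57 ranked pairs the ranking survives in 43; the 0.4 kcal/mol of a difference compares with 5.8 kcal/mol for a reaction energy on its own: at least double; the 0.7 kcal/mol reflects how the differences scatter, not how accurate the continuum model is.

This pair: a change of 1.0 kcal/mol in the difference, outside the 0.7 kcal/mol that covers eight pairs in ten; and the tert-butyl member keeps the lower reaction energy from the gas phase to the conductor-like model of acetonitrile.

How often such an estimate holds was counted on some computed cases of the class; for further cases it may hold less often.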